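`Clc1ccc([N:8]=[N+:1]=[N-:4])cc1.CCN(C)[C:9]#[N:3]`

Two bonds have to be made, N8-C9 and N4-N3, and the drawing shows none broken outright. The reaction as drawn is `Clc1ccc([N:8]=[N+:1]=[N-:4])cc1.CCN(C)[C:9]#[N:3]>>CCN(C)[c:9]1[n:8](-c2ccc(Cl)cc2)[n:1][n:4][n:3]1`. As drawn, from left to right, this step is a 1,3-dipolar cycloaddition of an organic azide to a cyano group.

In the azide `[N-:4]=[N+:1]=[N:8]c1ccc(Cl)cc1`, N8 carries the chlorophenyl ring, N1 is the middle nitrogen, and N4 is the terminal one. In the cyano compound `CCN(C)[C:9]#[N:3]`, C9 carries the amino nitrogen with its ethyl and methyl groups, and N3 is the terminal nitrogen of the cyano group. The new bonds run from the ring-bearing end of the azide to the cyano carbon, and from the other end of the azide to the cyano nitrogen. In the product `CCN(C)[c:9]1[n:3][n:4][n:1][n:8]1-c1ccc(Cl)cc1` the atoms C9, N8, N1, N4 and N3 make up a ring of five, with the chlorophenyl ring on N8 and the amino group on C9. N8-N1, N1-N4 and C9-N3 stand on both sides of the arrow, and in the product each is a ring bond.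

What remains open is what the path does between these two drawings: how high it climbs, where its transition state lies, and how the new contacts look on either side of it. Two conventions come before the path. Here the level is B3LYP-D3(BJ)/def2-SVP in the gas phase, energies are told in electronic energy and a barrier is measured from the complex of the two partners, save where something else is named. The charges are IAO charges and the bond orders are of Wiberg's kind, in the IAO basis.

The pairs to watch are N8 with C9 and N4 with N3. At 26% of the stretch of the path in which the bonds change, the electronic energy at B3LYP-D3(BJ)/def2-SVP in the gas phase is 27.4 kcal/mol above the complex of the two partners, with N8-C9 at 2.19 Å (bond order 0.18), N4-N3 at 2.17 Å (0.20).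

Where does the transition state lie? The transition state is reached at 43% of the stretch of the path in which the bonds change.

How high does the path climb? The climb comes to a 30.2 kcal/mol barrier in electronic energy above the complex of the two partners at B3LYP-D3(BJ)/def2-SVP in the gas phase. Beside that barrier stands a 33.1 kcal/mol barrier in electronic energy above the complex of the two partners at ωB97M-V/def2-TZVP//B3LYP-D3(BJ)/def2-SVP in the gas phase.

Is the transition state early or late? Early or late is judged here by the bond orders: on average the two forming bonds have come 31% of their way at the transition state (early under 40%, late over 60%), which makes it early; the place on the way, in per cent of the stretch, is a second measure. The path has a single stage.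

Now for N8-C9 and N4-N3 once more, on the far side of the barrier: at 98% of the stretch of the path in which the bonds change, the electronic energy at B3LYP-D3(BJ)/def2-SVP in the gas phase is 10.2 kcal/mol below the complex of the two partners, with N8-C9 at 1.46 Å (bond order 1.10), N4-N3 at 1.38 Å (1.23). The path goes on beyond the point at 98% of that stretch: the energy there is still 11.1 kcal/mol above the minimum at the product end of the path. The calculation gives a reaction energy that comes to -21.3 kcal/mol in electronic energy between the minima at the two ends of the path at B3LYP-D3(BJ)/def2-SVP in the gas phase.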